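What can be trusted before any calculation is the drawing: `Br/[CH:7]=[CH:8]/[CH:2]=[CH2:5].Fc1cccc(C[CH:4]=[O:9])c1>>Fc1cccc(C[C@H:4]2[C@H:7](Br)[CH:8]=[CH:2][CH2:5][O:9]2)c1`. Bromine sits on C7, one end of the chain C7, C8, C2, C5, and the other end, C5, is a bare methylene. The carbonyl carbon C4 carries a hydrogen and a methylene arm joined to a fluorophenyl ring, and O9 is its oxygen.

As drawn, from left to right, this step is a hetero-Diels-Alder reaction of a diene with a heterodienophile.

Which bonds must change? C7-C4 forms and C5-O9 forms, closing a six-membered ring that holds O9. C8-C2 rises to a double bond, while C7-C8, C2-C5 and C4-O9 each drop to a single bond.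

What should that cost? The forecaster reasoned that a carbonyl would be a poorer dienophile than an alkene because its pi bond was strong. It reasoned that the new carbon-oxygen sigma bond would only partly repay that pi bond. It thought the fluorophenyl ring too remote to help, and it expected a real cost without a Lewis acid. The forecaster reasoned that trading two pi bonds for two sigma bonds and a ring should release energy, and it expected some lost conjugation around the bromine and the diene to hold that back.

So how high is the barrier, and in what kind of energy? Energies are given in electronic energy at ωB97M-V/def2-TZVP//B3LYP-D3(BJ)/def2-SVP in the gas phase and a barrier is counted from the separated molecules, unless something else is named. The calculation gives a 23.6 kcal/mol barrier at ωB97M-V/def2-TZVP//B3LYP-D3(BJ)/def2-SVP in the gas phase, in electronic energy, above the separated molecules. The blind forecast of 27.0 kcal/mol for the barrier in electronic energy above the separated molecules at ωB97M-V/def2-TZVP//B3LYP-D3(BJ)/def2-SVP in the gas phase was 3.4 kcal/mol too high.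

Does vibration alter that? With zero-point energy comes a 25.9 kcal/mol barrier at ωB97M-V/def2-TZVP//B3LYP-D3(BJ)/def2-SVP in the gas phase, in electronic energy with zero-point energy, above the separated molecules. The enthalpy of activation is the heat-content difference between the saddle point and its starting molecules at a given temperature: electronic energy plus zero-point energy plus thermal corrections. Enthalpy brings a 24.8 kcal/mol barrier at ωB97M-V/def2-TZVP//B3LYP-D3(BJ)/def2-SVP in the gas phase, in enthalpy, above the separated molecules.

What does free energy say? The harmonic treatment yields a 40.6 kcal/mol barrier at ωB97M-V/def2-TZVP//B3LYP-D3(BJ)/def2-SVP in the gas phase, in free energy (harmonic, 1 atm), above the separated molecules. Treating the low modes after Grimme yields a 41.0 kcal/mol barrier at ωB97M-V/def2-TZVP//B3LYP-D3(BJ)/def2-SVP in the gas phase, in free energy (low modes after Grimme, 1 atm), above the separated molecules. Does the standard state matter? Changing it brings a 38.7 kcal/mol barrier at ωB97M-V/def2-TZVP//B3LYP-D3(BJ)/def2-SVP in the gas phase, in free energy (harmonic, 1 M), above the separated molecules. The Grimme low modes on that same state give a 39.1 kcal/mol barrier at ωB97M-V/def2-TZVP//B3LYP-D3(BJ)/def2-SVP in the gas phase, in free energy (low modes after Grimme, 1 M), above the separated molecules.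

From where is the barrier counted? The two partners also form a complex at the reactant end of the path, and that minimum is a starting point of its own. From the complex comes a 27.1 kcal/mol barrier at ωB97M-V/def2-TZVP//B3LYP-D3(BJ)/def2-SVP in the gas phase, in electronic energy, above the complex of the two partners. The free-energy count from there stands at a 31.3 kcal/mol barrier at ωB97M-V/def2-TZVP//B3LYP-D3(BJ)/def2-SVP in the gas phase, in free energy (low modes after Grimme, 1 atm), above the complex of the two partners. How far apart do the two zeros lie? Counted from the complex of the two partners the barrier in electronic energy at B3LYP-D3(BJ)/def2-SVP in the gas phase is 5.6 kcal/mol higher than counted from the separated molecules. One caution: in a basis of this size each partner borrows the other's basis functions once the two are close, which lowers the complex and the transition state by a few kcal/mol against the separated molecules (basis-set superposition).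

Where does the step lead? The step ends with a reaction energy of -31.3 kcal/mol at ωB97M-V/def2-TZVP//B3LYP-D3(BJ)/def2-SVP in the gas phase, in electronic energy, between the separate, relaxed molecules of the two sides. The blind forecast of -19.0 kcal/mol for the reaction energy in electronic energy between the separate, relaxed molecules of the two sides at ωB97M-V/def2-TZVP//B3LYP-D3(BJ)/def2-SVP in the gas phase was 12.3 kcal/mol too high. The path shows a reaction energy of -27.7 kcal/mol at ωB97M-V/def2-TZVP//B3LYP-D3(BJ)/def2-SVP in the gas phase, in electronic energy, between the minima at the two ends of the path. It also shows a reaction energy of -25.5 kcal/mol at B3LYP-D3(BJ)/def2-SVP in the gas phase, in electronic energy, between the minima at the two ends of the path.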